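`[H]/[N:5]=[CH:1]/[O:4][CH:8](C)O`

The ring of atoms in which the bonds change has four members at the saddle point, C1, O4, C8 and N5, and the reaction as drawn is `[H]/[N:5]=[CH:1]/[O:4][CH:8](C)O>>C[CH:8](O)[NH:5][CH:1]=[O:4]`. Sorted by what happens to the bonds, this step stands with steps that start from one molecule, from two public data sets, recomputed at one level, in which likewise a carbon-nitrogen bond forms, a carbon-oxygen bond breaks, a carbon-oxygen single bond becomes a double bond and a carbon-nitrogen double bond becomes a single bond. Membership goes by the changing bonds and by which of them share an atom, not by what else the molecule bears; the largest member has 9 non-hydrogen atoms. The reactant is an open chain and carries no formal charge. C1 bears one hydrogen, a double bond to N5 and a single bond to O4. N5 bears one hydrogen as well. O4 bridges C1 and C8. C8 has four different neighbours: O4, a hydroxyl group, a methyl group and one hydrogen. Each of the four ring atoms takes part in two of the changing bonds: C8-O4 and C1-O4 meet at O4, C8-N5 and C1-N5 meet at N5. In this step C8-O4 breaks and C8-N5 forms, so C8 exchanges O4 for N5 as its partner. At C1, C1-O4 rises to a double bond and C1-N5 drops to a single bond. The product `C[CH:8](O)[NH:5][CH:1]=[O:4]` is an open-chain amide: O4 is a carbonyl oxygen bound to C1 alone, and N5, with its hydrogen, now joins C1 to C8. The two barriers are taken from the minimum at the reactant end of the path; one level serves throughout, B3LYP-D3(BJ)/def2-SVP in the gas phase, for geometries and harmonic frequencies too; in this class one molecule passes through the saddle point. To the electronic barrier is added the change in zero-point energy, the energy that a molecule's vibrations keep even at absolute zero. This step's barrier is 41.8 kcal/mol in electronic energy and 39.7 kcal/mol with zero-point energy: a correction of -2.1 kcal/mol. Over 46 counted steps of the class: a median correction of -2.1 kcal/mol, -3.1 kcal/mol to -1.1 kcal/mol for four in five; this step's correction lies inside that range. The rule to carry over: electronic barrier less 2.1 kcal/mol gives the barrier with zero-point energy, within 1.0 kcal/mol for at least four in five counted steps. Here: 41.8 kcal/mol less 2.1 kcal/mol leaves 39.7 kcal/mol, against 39.7 kcal/mol computed: 0.0 kcal/mol apart, inside the margin.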